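How high is the barrier when acetylene adds across this silylated ring, and how far does that figure differ from one setting to another?

Let us take it slowly, beginning with what sits on the atoms that react in `C[Si](C)(C)[c:2]1c(=O)o[cH:5][cH:4][cH:6]1`. The ring has six members: C2, the carbonyl carbon, the ring oxygen, C5, C4 and C6. C2 carries the trimethylsilyl group, and its two ring neighbours are the lactone carbonyl carbon and C6. C5 carries one hydrogen, and its two ring neighbours are the ring oxygen and C4. C4 and C6 each carry one hydrogen and link C5 back to C2. Follow the run of four carbons C2, C6, C4, C5 and look at its two ends: one bears the silicon group beside the carbonyl carbon, and the other bears a hydrogen beside the ring oxygen. The partner, `[CH:7]#[CH:9]`, has one hydrogen on each of C7 and C9, and a triple bond joins those two carbons.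

The whole reaction as drawn is `C[Si](C)(C)[c:2]1c(=O)o[cH:5][cH:4][cH:6]1.[CH:7]#[CH:9]>>C[Si](C)(C)[C@:2]12C(=O)O[C@H:5]([CH:4]=[CH:6]1)[CH:9]=[CH:7]2`.

Now read the two sides against each other. C2-C7 forms and C5-C9 forms, so two bonds form, and no bond breaks. Every atom of both partners is still there on the right. The product has C2 and C5 as its bridgeheads, and three bridges of two atoms each join them: the carbonyl carbon with the ring oxygen, C6 with C4, and C7 with C9. C2 now holds silicon, the carbonyl carbon, C6 and C7, and has no hydrogen. C5 holds the ring oxygen, C4, C9 and its one hydrogen. The lactone group and the trimethylsilyl group stand on both sides of the arrow exactly where they stood, and the product has two carbon-carbon double bonds, one in each of the two carbon bridges.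

No structure was relaxed in a solvent: each number there rests on single points at the gas-phase geometries and is set against the gas phase; energies are electronic, at B3LYP-D3(BJ)/def2-SVP, the barrier counted from the complex of the two partners; 0.5 kcal/mol or less counts as about the same.

For this addition, the calculation gives a barrier of 24.5 kcal/mol in the gas phase.

In the conductor-like model acetonitrile lowers the barrier by 0.5 kcal/mol and toluene lowers it by 0.3 kcal/mol: both count as about the same as in the gas phase.

In SMD acetonitrile lowers the barrier by 1.0 kcal/mol and toluene lowers it by 0.7 kcal/mol.

The conductor-like model and SMD lie within 0.5 kcal/mol of each other in the barrier, for each solvent.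

Charges are IAO charges.

The labelled atoms are, as drawn, C2, C4, C5 and C6 of the ring and C7 and C9 of acetylene: C2-C7 and C5-C9 are the new bonds, C6-C4 rises to a double bond, C2-C6 and C4-C5 each drop to a single bond, and C7-C9 drops to a double bond.

The labelled atoms bear about as much charge, whatever its sign, at the transition state as at the reactant end of the path.

Of every 100 steps computed alike whose labelled atoms bear about as much charge, signs aside, at the transition state, acetonitrile in the conductor-like model lowers the barrier in 51, leaves it about the same in 33 and raises it in 16: this step is one of the 33 with about the same barrier; in SMD acetonitrile lowers this step's barrier.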